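`FC(F)c1cccc[n:2]1.C1CC1[C:4](=[O:1])[O:8][OH:6]`

On the pyridine ring, the carbon next to the nitrogen N2 carries a difluoromethyl group. The peracid has a three-membered cyclopropyl ring on its carbonyl carbon C4. That carbon also holds the carbonyl oxygen O1 and the oxygen O8, and the peroxide link runs on from O8 to O6 and then to H6. Drawn out, the step is `FC(F)c1cccc[n:2]1.C1CC1[C:4](=[O:1])[O:8][OH:6]>>FC(F)c1cccc[n+:2]1[O-:6].C1CC1[C:4]([OH:1])=[O:8]`.

As drawn, from left to right, this step is an oxidation of a pyridine at nitrogen to its N-oxide by a peracid.

Reading across the arrow, N2-O6 and H6-O1 form; O6-H6 and O6-O8 break. O8-C4 rises to a double bond and C4-O1 drops to a single bond.

From the structures one would expect the lone pair on N2 to attack O6 as O6-O8 stretches. The forecaster reasoned that this oxygen transfer would be the main event and that H6 would slide across to O1 as a cheap relay. It concluded that N2-O6 would change before H6-O1 and that the whole change would run in one stage. The forecaster reasoned that the difluoromethyl group next to N2 would weaken that nitrogen as a nucleophile and raise the barrier. The forecaster reasoned that a weak O6-O8 bond and a still decent nucleophile at N2 would put the transition state roughly midway.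

Now for the path itself. Unless the sentence names something else, read every energy as electronic energy at B3LYP-D3(BJ)/def2-SVP in the gas phase and every barrier as measured from the complex of the two partners. The bond orders are of Wiberg's kind, in the IAO basis.

Watch N2-O6 and O6-O8 here: 5% of the way along the stretch of the path in which the bonds change, the electronic energy at B3LYP-D3(BJ)/def2-SVP in the gas phase lies 15.1 kcal/mol above the complex of the two partners; N2-O6 measures 2.17 Å (bond order 0.10), H6-O1 measures 1.72 Å (0.10), O6-H6 measures 0.99 Å (0.73), O6-O8 measures 1.51 Å (0.87).

Where does the transition state lie? The transition state lies at 51% of the stretch of the path in which the bonds change.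

The climb to that saddle comes out as a barrier that comes to 32.2 kcal/mol above the complex of the two partners, in electronic energy at ωB97M-V/def2-TZVP//B3LYP-D3(BJ)/def2-SVP in the gas phase. The path's own energies give a barrier that comes to 26.0 kcal/mol above the complex of the two partners, in electronic energy at B3LYP-D3(BJ)/def2-SVP in the gas phase. The blind forecast of 20.0 kcal/mol for the barrier in electronic energy above the complex of the two partners at B3LYP-D3(BJ)/def2-SVP in the gas phase came out 6.0 kcal/mol too low.

How far have the bonds come at that point? The blind forecast that the transition state would be central does not hold: judged by how far the bond changes have come at the transition state, 33% on average (under 40% early, over 60% late), the transition state is early; the per cent of the stretch says where it lies on the way, which is another measure.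

Do the bonds change together or one after the other? Along the path O6-O8 changes before H6-O1. The second bond broken at O6 comes into the same comparison: along the path O6-O8 changes before O6-H6. As for N2-O6 against H6-O1, the blind forecast that N2-O6 would change before H6-O1 along the path has the numbers leaning in its favour: they put N2-O6 ahead, though not by enough on every measure for a firm call.

For the shape of the path overall, the forecast that the path would run in one stage holds: the path runs in one stage.

Now look at O6-H6 and H6-O1: 74% of the way along the stretch of the path in which the bonds change, the electronic energy at B3LYP-D3(BJ)/def2-SVP in the gas phase lies 20.2 kcal/mol above the complex of the two partners; N2-O6 measures 1.57 Å (bond order 0.83), H6-O1 measures 1.39 Å (0.33), O6-H6 measures 1.13 Å (0.53), O6-O8 measures 2.13 Å (0.15). From the point at 74% of that stretch the energy has 46.9 kcal/mol yet to fall to the minimum at the product end of the path. The step has a -26.7 kcal/mol reaction energy between the minima at the two ends of the path, in electronic energy at B3LYP-D3(BJ)/def2-SVP in the gas phase.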